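`CC(C)[N+:8](=[CH2:1])[B-:4](F)(F)[CH2:2]/[CH:5]=[CH:9]/C`

An isopropyl group sits on N8, which carries the formal positive charge, and N8 is double-bonded to the methylene end C1. N8 is also bonded to B4, which carries the formal negative charge and bears two fluorine atoms and the methylene carbon C2. C2 is bonded to C5, and C5 is joined by a trans double bond to C9, which bears a methyl group. Drawn out, the step is `CC(C)[N+:8](=[CH2:1])[B-:4](F)(F)[CH2:2]/[CH:5]=[CH:9]/C>>CC(C)[N:8]([CH2:1][C@H:9](C)[CH:5]=[CH2:2])[B:4](F)F`.

As drawn, from left to right, this step is a transfer of the allyl group from boron to the imine carbon within the adduct of an allylborane with an imine, over a ring of six, giving an aminoborane.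

Which bonds change? C9-C1 forms and C2-B4 breaks. C5-C2 rises to a double bond, C9-C5 drops to a single bond, and N8-C1 drops to a single bond.

What is new in the product? C9 is now a stereocentre bearing the methyl group, C1 and a terminal vinyl group made up of C5 and C2. B4 is three-coordinate, and the formal charges on N8 and B4 are gone.

Gas phase, electronic energies, barriers from the reactant at its lowest located minimum; the geometries come from B3LYP-D3(BJ)/def2-SVP. The transition state computed for this step is a boat.

This step's barrier reads 14.1 kcal/mol at B3LYP-D3(BJ)/def2-SVP and 18.7 kcal/mol at ωB97M-V/def2-TZVP, a move by +4.6 kcal/mol. Computed alike, 192 steps of its class show a median move of +3.8 kcal/mol; eight of ten of those steps lie between +2.8 kcal/mol and +4.7 kcal/mol: this step lies inside that span. The barrier at ωB97M-V/def2-TZVP of a next step computed alike is estimated by its barrier at B3LYP-D3(BJ)/def2-SVP with the class's median added, give or take 1.0 kcal/mol: in the class itself that held for eight of ten or more of the steps. The bare distance between this step's two barriers is 4.6 kcal/mol; the sum with the median is 17.9 kcal/mol, 0.8 kcal/mol the distance left: within the allowance. This step is one of the 192 steps counted.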